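In `Fc1c(F)c(F)c([C:1]#[N+:6][S-:5])c(F)c1F.CS[CH:9]=[CH2:2]>>CS[C@@H:9]1[S:5][N:6]=[C:1](c2c(F)c(F)c(F)c(F)c2F)[CH2:2]1` two bonds have to be made, C1-C2 and S5-C9. Nothing comes apart outright: C1-N6 goes from a triple bond to a double bond, and C2-C9 drops to a single bond. Take the partners one at a time. `Fc1c(F)c(F)c([C:1]#[N+:6][S-:5])c(F)c1F` is a nitrile sulfide, a chain of three atoms, C1, N6 and S5, with a formal plus on N6 and a formal minus on S5. C1 carries a benzene ring with five fluorines on it. `[CH2:2]=[CH:9]SC` is methyl vinyl sulfide: C2 is the bare methylene end of the double bond, and C9 is the end that bears the methylthio group. The two ends of the three-atom chain each have to find one end of that double bond.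

The product, `CS[C@H:9]1[CH2:2][C:1](c2c(F)c(F)c(F)c(F)c2F)=[N:6][S:5]1`, shows which end goes where: C1 is joined to the methylene carbon C2, and S5 is joined to C9. The product as drawn has a five-membered ring holding one sulfur, one nitrogen and three carbons. Walk round it from C1 and you meet N6, S5, C9, C2 and then C1 again. Both formal charges are gone, and N6 has a double bond to C1 and a single bond to S5. C9 now holds two sulfurs, the ring sulfur S5 and the sulfur of the methylthio group, along with one hydrogen and C2. Those are four different groups, so C9 is a stereocentre, and the product is drawn as one of its two mirror forms. Pair the ends the other way round, C1 on C9 and S5 on C2, and a different ring compound comes out, which is a different step. How high is the barrier for the pairing drawn here?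

Energies are electronic, at B3LYP-D3(BJ)/def2-SVP; the barrier is counted from the complex of the two partners; each number in a solvent rests on single points at the gas-phase geometries and is set against the gas phase; 0.5 kcal/mol or less counts as about the same. For this step the calculation gives a barrier of 12.2 kcal/mol in the gas phase. The saddle point in question is the one that joins C1 to C2 and S5 to C9. The conductor-like model lowers the barrier by 0.4 kcal/mol in acetonitrile and lowers it by 0.2 kcal/mol in toluene: both count as about the same as in the gas phase. The fluorinated ring stays on C1 throughout the step. SMD lowers the barrier by 0.5 kcal/mol in acetonitrile and lowers it by 0.2 kcal/mol in toluene: both count as about the same as in the gas phase. The methylthio group stays on C9 throughout the step. For each solvent the two continuum models, the conductor-like one and SMD, give barriers within 0.5 kcal/mol of each other. By charge is meant the IAO charge. The labelled atoms are, as drawn, C1, N6 and S5 of the three-atom chain and C2 and C9 of the vinyl group, where C1-C2 and S5-C9 form, C1-N6 goes from a triple bond to a double bond, and C2-C9 drops to a single bond. Signs aside, the labelled atoms bear about as much charge at the transition state as at the reactant end of the path. Take 100 steps computed alike whose labelled atoms bear about as much charge, signs aside, at the transition state: acetonitrile in the conductor-like model lowers the barrier in 46 of them, leaves it about the same in 36 and raises it in 18; this step is among the 36 with about the same barrier; in SMD acetonitrile leaves this step's barrier about the same.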